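An ethyl group and a methyl group stand on neighbouring ring carbons of `CC[C:9]1=[CH:6][CH2:2][S:8](=O)(=O)[C@@H:7]1C`, a five-membered ring of four carbon atoms and one sulfur atom. The ethyl group stands on C9, an alkene carbon double-bonded to C6, and C6 carries one hydrogen. The methyl group stands on C7, a saturated stereogenic carbon that also carries one hydrogen and is bonded to both C9 and S8. S8 bears two oxygen atoms, each by a double bond, and links C7 to C2, a methylene carbon bonded to C6. Two bonds at sulfur break in this step: C2-S8 breaks and C7-S8 breaks, the ring opens, and S8 departs with its two oxygen atoms as `O=[S:8]=O`. In the carbon chain, C2-C6 rises to a double bond, C9-C7 rises to a double bond and C6-C9 drops to a single bond. The result is the open-chain diene `CC/[C:9]([CH:6]=[CH2:2])=[CH:7]\C`, whose methylene end is C2. The numbers of 36 reactions of our own computing, each, as drawn, a cheletropic loss of sulfur dioxide from a 3-sulfolene to a diene, stand together on a card (a summary in numbers, counted over reactions of one class) of this reaction's class; all of them start from a 2-methyl-3-sulfolene with a group at position 3, or a 2-phenyl-3-sulfolene with a group at position 3 or 4; where a reaction has more than one path, the card counts the one that forms the new stereogenic double bond in the (E) form. The setting: electronic energy, ωB97M-V/def2-TZVP//B3LYP-D3(BJ)/def2-SVP, the gas phase; a barrier is measured from the minimum at the reactant end of the path. The card's median barrier is 36.9 kcal/mol, and eight of ten of its barriers lie between 29.6 kcal/mol and 38.4 kcal/mol. The card checks itself: one member is left out and estimated by the median of the rest, and so each in turn; the mean miss is 2.7 kcal/mol, and 53% of the members are met within two kcal/mol. For this reaction the estimate, the median of the other members, is 36.9 kcal/mol. 32.5 kcal/mol is the barrier from this reaction's own calculation. Held against the range that eight in ten of the card's barriers fill, this barrier lies inside it. The estimate stands 4.4 kcal/mol too high, which is larger than the 2.7 kcal/mol that the card errs by on the mean. Of the two breaking bonds the card counts, in each reaction, the shorter and the longer; at the saddle point, the shorter breaking bond (C7-S8 here) spans 2.13 Å to 2.29 Å over the card's middle eight tenths, is estimated at 2.22 Å and calculated at 2.18 Å; the longer breaking bond (C2-S8 here) spans 2.41 Å to 2.49 Å over the card's middle eight tenths, is estimated at 2.46 Å and calculated at 2.41 Å.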